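`C[N:8]([C:6](C1OCCO1)=[O:5])[Si:2](C)(C)C`

Si2-O5 has to form and Si2-N8 has to break: that is the pair we write at the top of the board, above `C[N:8]([C:6](C1OCCO1)=[O:5])[Si:2](C)(C)C>>C/[N:8]=[C:6](\C1OCCO1)[O:5][Si:2](C)(C)C`. On the left, N8 carries three groups: a methyl group, the trimethylsilyl group through Si2, and C6. C6 is double-bonded to O5, and its third neighbour is the ring carbon that stands between the two ring oxygens. That ring has five atoms, two of them oxygen, and it looks the same on both sides of the arrow. On the right, Si2 stands on O5, and N8 has only its methyl group and C6 as neighbours. Two further bonds change with this: N8-C6 rises to a double bond, and C6-O5 drops to a single bond. Si2 keeps its three methyl groups on both sides. Our attention belongs on the chain N8, C6, O5, with silicon at one end of it on the left and at the other end on the right.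

As drawn, from left to right, this step is a 1,3-shift of a silyl group from nitrogen to oxygen.

We now have a short list of questions. What does the path look like between its two ends? Where along it does the transition state lie, and how high does it stand? Do Si2-O5 and Si2-N8 change together or one after the other? And where does the product end lie in energy against the reactant end?

Two conventions go up beside those questions. For all that comes, the level is B3LYP-D3(BJ)/def2-SVP in the gas phase and the energies are given in electronic energy, unless something else is named; a barrier is counted from the minimum at the reactant end of the path. For the bonds, bond orders are Wiberg bond orders in the IAO basis and charges are IAO charges.

We begin with the shape of the path, which we want in view as we walk along it. The path runs in two stages through a single transition state, with no minimum between them.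

Now the saddle point itself. The transition state lies at 46% of the stretch of the path in which the bonds change, and judged by how far the bond changes have come, the transition state is central. What we look at there is Si2 with its two partners, O5 and N8, each with a distance and a bond order of its own: 46% into the stretch of the path in which the bonds change, the electronic energy at B3LYP-D3(BJ)/def2-SVP in the gas phase stands at 18.7 kcal/mol above the minimum at the reactant end of the path; Si2-O5 is 2.00 Å long (bond order 0.40), Si2-N8 is 2.06 Å long (0.44).

The height of the climb is the next thing on our list. The barrier comes out as a barrier of 18.7 kcal/mol in electronic energy above the minimum at the reactant end of the path at B3LYP-D3(BJ)/def2-SVP in the gas phase. Right beside it we write a barrier of 16.9 kcal/mol in electronic energy above the minimum at the reactant end of the path at ωB97M-V/def2-TZVP//B3LYP-D3(BJ)/def2-SVP in the gas phase.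

Back to the pair of bonds at the top of the board. Do Si2-O5 and Si2-N8 change together, or one after the other? Si2-O5 is half changed at 42% of the stretch of the path in which the bonds change, and Si2-N8 is half changed at 51% of that stretch.

We carry on along the path towards the right-hand structure, and we keep our eyes on the same two contacts of silicon. The last point we take lies at the close of the stretch, and we ask again for the two distances and the two bond orders. 99% into the stretch of the path in which the bonds change, the electronic energy at B3LYP-D3(BJ)/def2-SVP in the gas phase stands at 8.2 kcal/mol above the minimum at the reactant end of the path; Si2-O5 is 1.76 Å long (bond order 0.67), Si2-N8 is 2.67 Å long (0.08).

At 99% of that stretch the path is not yet at its end: the energy there lies 3.7 kcal/mol above the minimum at the product end of the path. The calculation gives a 4.5 kcal/mol reaction energy in electronic energy between the minima at the two ends of the path at B3LYP-D3(BJ)/def2-SVP in the gas phase.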